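Let us start with what the forecaster could see, and what it could not. It saw the structures, the bonds that change, the level and the medium. The numbers of the calculation stayed hidden from it. On our board that comes to this reaction: `Clc1ccc([N:9]=[N+:8]=[N-:2])cc1.FC(F)(F)OC[C:6]#[CH:7]>>FC(F)(F)OC[c:6]1[n:9](-c2ccc(Cl)cc2)[n:8][n:2][cH:7]1`.

The step drawn here, read from left to right, is a 1,3-dipolar cycloaddition of an azide to an alkyne.

Partner A is `[N-:2]=[N+:8]=[N:9]c1ccc(Cl)cc1`, which bears N2, N8 and N9, and partner B is `[CH:7]#[C:6]COC(F)(F)F`, which bears C6 and C7.

We read the drawing slowly. N9 carries the aryl ring with its chlorine, and N2 is the terminal nitrogen of the azide. C6 carries the methylene with the trifluoromethoxy group, and C7 is the terminal alkyne carbon. Two bonds form, N9-C6 and N2-C7. The product holds a five-membered ring with three nitrogens in a row.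

Now we follow the forecaster from these structures alone. The forecaster reasoned that the barrier would be set by the bending of the azide and the alkyne out of linearity. It also reasoned that bringing two molecules together would add a further penalty. For the new bonds, the forecaster mistook N2 for the more nucleophilic end of the azide, which is in fact the substituted nitrogen, N9. It expected C7 to be the more open end of the alkyne. On that reasoning N2-C7 should be the more developed bond at the transition state. N9-C6 should be somewhat longer, partly from contact between the aryl ring and the side chain. The forecaster pictured both distances still well above their final values. It assumed that bending would have begun and that bonding would be only partly established. The forecaster concluded that the transition state would be central.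

With that on the board, we open the calculation and begin with the energies. The level is ωB97M-V/def2-TZVP//B3LYP-D3(BJ)/def2-SVP in the gas phase, the energies are given in free energy (harmonic, 1 atm) and a barrier is counted from the separated molecules, unless something else is named. For the step as a whole, the calculation has a -55.4 kcal/mol reaction energy in free energy (harmonic, 1 atm) between the separate, relaxed molecules of the two sides at ωB97M-V/def2-TZVP//B3LYP-D3(BJ)/def2-SVP in the gas phase. The climb on the way there comes out as a barrier that comes to 31.7 kcal/mol in free energy (harmonic, 1 atm) above the separated molecules at ωB97M-V/def2-TZVP//B3LYP-D3(BJ)/def2-SVP in the gas phase. The blind forecast of 36.0 kcal/mol for the barrier in free energy (harmonic, 1 atm) above the separated molecules at ωB97M-V/def2-TZVP//B3LYP-D3(BJ)/def2-SVP in the gas phase lies 4.3 kcal/mol over the calculated value.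

We look at the frontier orbitals of the two molecules next. The gap from the HOMO of partner A to the LUMO of partner B at B3LYP-D3(BJ)/def2-SVP, 6.4 eV, is smaller than the gap from the HOMO of partner B to the LUMO of partner A at B3LYP-D3(BJ)/def2-SVP, 6.7 eV.

Now we draw the geometry of the top of the climb, one new bond at a time. The optimised structure has N9-C6 at 2.27 Å at the transition state. The forecast of 2.30 Å for N9-C6 is 0.03 Å longer than the calculated value and counts as a hit. The bond between the two terminal atoms comes in with N2-C7 at 2.06 Å. The forecast of 2.15 Å for N2-C7 is 0.09 Å longer than the calculated value and counts as a hit. For scale, the closed ring carries N9-C6 at 1.37 Å at the product end of the path and N2-C7 at 1.36 Å.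

Distances alone leave us wanting a measure of bonding. Charges are IAO charges and bond orders are Wiberg bond orders in the IAO basis, at B3LYP-D3(BJ)/def2-SVP. The two new bonds carry an N9-C6 bond order of 0.25 at the transition state and an N2-C7 bond order of 0.35. The two old multiple bonds stand at an N8-N2 bond order of 2.10 and a C6-C7 bond order of 2.51.

How far along the path does that put the structure? N9-C6 has covered 20% of the way to its product bond order, and N2-C7 has covered 26% of the way to its product bond order. The two forming bonds have made 23% of their change in bond order on average. The blind forecast that the transition state would be central does not hold: the transition state is early.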